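`C[C:2]#[N+:3][O-:5].C[CH:4]=[S:8]>>C[C:2]1=[N:3][O:5][C@@H:4](C)[S:8]1`

`[CH:2]#[N+:3][O-:5].C[CH:4]=[S:8]>>C[C@@H:4]1[O:5][N:3]=[CH:2][S:8]1`

Taken from left to right as drawn, the one reaction is a 1,3-dipolar cycloaddition of a nitrile oxide to a thiocarbonyl group and so is the other.

One group separates the two reactions: the methyl member has a methyl group on C2, where the hydrogen member has a hydrogen atom. On the left-hand side each member has two molecules: a nitrile oxide, with C2 triply bonded to N3, a positive charge on N3 and a negative charge on O5, and a thiocarbonyl compound, with C4 doubly bonded to S8. On the right-hand side each member has one molecule, a five-membered ring of C2, N3, O5, C4 and S8, without formal charges. Two bonds are new there: C2-S8 and O5-C4. C2-N3 is a double bond on the right-hand side, and S8-C4 drops to a single bond. The changed group stands directly on an atom whose bonds change: on the left-hand side on the carbon end of the nitrile oxide, on the right-hand side on the ring carbon between N3 and S8.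

The reaction energies compared are electronic ones, for the gas phase; two reaction energies within 1.0 kcal/mol of each other are too close to call; otherwise the more negative one is named as the lower; one definition serves both members: right-hand side less left-hand side, taken between the separate, relaxed molecules of the two sides; the four numbers rest on the structures optimised at B3LYP-D3(BJ)/def2-SVP.

The methyl member has a reaction energy of -36.0 kcal/mol at B3LYP/def2-SVP, the hydrogen member one of -37.1 kcal/mol: a difference of 1.1 kcal/mol, and the hydrogen member lies lower.

At B3LYP-D3(BJ)/def2-SVP the methyl member shows a reaction energy of -41.8 kcal/mol, the hydrogen member one of -41.9 kcal/mol: a difference of 0.1 kcal/mol, too close to call.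

The difference, the hydrogen member's reaction energy less the methyl member's, is itself a reaction energy: that of a formal exchange, the hydrogen member's reaction run forwards and the methyl member's run backwards.

As the level changes, the methyl member's reaction energy shifts by -5.8 kcal/mol, the hydrogen member's by -4.8 kcal/mol; the difference between the two changes by 1.0 kcal/mol, from -1.1 kcal/mol to -0.1 kcal/mol.

From 59 reactions of this class 83 pairs were formed and counted: a pair's difference changes by a median of 1.2 kcal/mol, against 6.5 kcal/mol for a reaction energy alone, both as sizes; in eight pairs out of ten the change is 1.5 kcal/mol or less; ranking is possible at B3LYP/def2-SVP for 66 pairs: at B3LYP-D3(BJ)/def2-SVP the ranking comes out the same in 51, opposite in none, too close to call in 15; this pair was itself counted.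

In the case of one more pair from this class, the difference at B3LYP/def2-SVP serves as the estimate at B3LYP-D3(BJ)/def2-SVP, to within 1.5 kcal/mol eight times out of ten; the ranking is kept in 51 of 66 ranked pairs; the 1.2 kcal/mol of a difference compares with 6.5 kcal/mol for a reaction energy on its own: at least double; whether either level is right in itself, these counts do not say.

Held against that rule, this pair's difference changes by 1.0 kcal/mol, within the rule's 1.5 kcal/mol; and a ranking is possible at B3LYP/def2-SVP (the hydrogen member lower) but not at B3LYP-D3(BJ)/def2-SVP.

How often such an estimate holds was counted on some computed cases of the class; for further cases it may hold less often.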